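`O=[C:2]=[CH:6]F.C1CC([CH:5]=[O:1])C1>>O=[C:2]1[C@H:6](F)[C@@H:5](C2CCC2)[O:1]1`

`O=[C:2]=[CH:6]Cl.C1CC([CH:5]=[O:1])C1>>O=[C:2]1[C@H:6](Cl)[C@@H:5](C2CCC2)[O:1]1`

Read from left to right, both reactions drawn here are of one class: each is a [2+2] cycloaddition of a ketene with a carbonyl compound to a beta-lactone.

One atom separates the two drawings: the fluoro member carries fluorine on C6 of the ketene, and the chloro member carries chlorine on that same carbon. Everything else is shared. In each ketene, C6 also holds one hydrogen and is double-bonded to C2, and C2 is double-bonded to an oxygen that stays a carbonyl oxygen throughout. The aldehyde is the same in both members and carries a four-membered carbon ring. Its aldehyde carbon is C5, which holds one hydrogen and is double-bonded to O1.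

Two bonds form: C6-C5 and C2-O1. C6-C2 drops to a single bond, and C5-O1 drops to a single bond. No bond breaks outright. The changed group sits directly on C6, a reacting atom that gains a new bond to C5. Each product is a beta-lactone, a four-membered ring with the cyclobutane ring intact as a substituent. The lactone ring runs through C2, C6, C5 and O1, with C2 as its carbonyl carbon. C5 bears hydrogen and the cyclobutane ring, and C6 bears hydrogen and the fluorine or chlorine.

Every barrier below is an electronic energy in the gas phase; the two barriers have one kind of zero: the separated molecules; two barriers that lie 1.0 kcal/mol or less apart count as too close to call; the geometries come from B3LYP-D3(BJ)/def2-SVP for both levels. The fluoro member's barrier stands at 6.4 kcal/mol and the chloro member's at 10.9 kcal/mol at B3LYP-D3(BJ)/def2-SVP, a gap of 4.5 kcal/mol with the fluoro member as the lower. At ωB97M-V/def2-TZVP the calculation gives 10.5 kcal/mol for the fluoro member and 15.6 kcal/mol for the chloro member: the fluoro member has the lower one, by 5.1 kcal/mol. From B3LYP-D3(BJ)/def2-SVP to ωB97M-V/def2-TZVP the fluoro member's barrier moves by +4.1 kcal/mol and the chloro member's by +4.7 kcal/mol; the gap between the two, counted as the chloro member's barrier less the fluoro member's, changes from +4.5 kcal/mol to +5.1 kcal/mol, by 0.6 kcal/mol. With 461 pairs of 357 reactions of this class counted, the sizes of the moves have these medians: 4.7 kcal/mol for a barrier, 0.7 kcal/mol for a gap; for eight of ten gaps the move is 1.5 kcal/mol or less; where the gap is called at B3LYP-D3(BJ)/def2-SVP, in 338 pairs, the order holds at ωB97M-V/def2-TZVP in 306, turns in 4 and is too close to call in 28; this pair is one of those counted. Where a further pair of the class comes in, take the gap at B3LYP-D3(BJ)/def2-SVP as the estimate of the gap at ωB97M-V/def2-TZVP, usually to within 1.5 kcal/mol; a barrier by itself moves by 4.7 kcal/mol in the median, at least twice as far as a gap (0.7 kcal/mol); the 1.5 kcal/mol comes from the spread of the gaps' moves and holds nothing of the error of either level. Here the gap moves by 0.6 kcal/mol and so lies within the 1.5 kcal/mol that eight of ten keep; and the order stands: the lower barrier is the fluoro member's at B3LYP-D3(BJ)/def2-SVP and at ωB97M-V/def2-TZVP.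

How often such an estimate holds was counted on some computed cases of the class; for further cases it may hold less often.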